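`N#CC[N:9]=[N+:8]=[N-:1].COC(=O)c1ccc([C:6]#[CH:7])cc1`

The azide `N#CC[N:9]=[N+:8]=[N-:1]` carries a methylene with a cyano group on N9, while N1, at the other end of its nitrogen chain, bears no group. Its partner in every member is a terminal alkyne, with a hydrogen on C7 and the varied group on C6. The reaction as drawn for the 4-(methoxycarbonyl)phenyl member is `N#CC[N:9]=[N+:8]=[N-:1].COC(=O)c1ccc([C:6]#[CH:7])cc1>>COC(=O)c1ccc(-[c:6]2[n:9](CC#N)[n:8][n:1][cH:7]2)cc1`. Two bonds form, N9-C6 and N1-C7. The product of that member, `COC(=O)c1ccc(-[c:6]2[cH:7][n:1][n:8][n:9]2CC#N)cc1`, holds a five-membered ring with three adjacent nitrogens. In this ring the methylene on N9 and the group on C6 sit on neighbouring atoms, and C7 keeps its hydrogen.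

The azide stays the same throughout, and all the variation lies on C6, directly on a reacting atom. The alkyne `[CH:7]#[C:6]c1ccc(C(=O)OC)cc1` has a ring carbon bonded to C6 and an ester group at the para position of that ring. In `[CH:7]#[C:6]c1ccncc1`, also with a ring carbon on C6, a ring nitrogen occupies the para position. In `[CH:7]#[C:6]c1cc(F)cc(F)c1` the ring bears a fluorine at each of the two meta positions. The alkyne `[CH:7]#[C:6]CC(=O)OC` stands apart as drawn: a methylene lies between C6 and the ester group, so no ring touches the triple bond. The members therefore fall into three with a ring on C6 and one with a saturated carbon there.

From these drawings alone, one would expect the ranking to rest on how each group shapes the frontier orbitals of the alkyne and the cost of bending it. The forecaster mistook N1 for the more nucleophilic end of the azide, which is in fact the substituted nitrogen, N9. It argued from that mistaken premise that a lowered empty orbital on the alkyne would help the bond to C7. The forecaster judged that a conjugating ring would do this better than a saturated carbon. It reasoned that such a ring would delocalize the charge developing at C6 and would make the alkyne easier to bend. A para group that withdraws electrons through conjugation should lower the barrier further. The 4-(methoxycarbonyl)phenyl and 4-pyridyl members were therefore expected to have the two lowest barriers, with the ester-bearing ring slightly ahead. The forecaster thought that the 3,5-difluorophenyl ring would help less because its fluorines would withdraw only inductively from the meta positions and would also donate back. The forecaster expected that this member would still stay below the (methoxycarbonyl)methyl member. The forecaster argued that the methylene in that last member would insulate the triple bond from the ester and that only a weak inductive pull would remain. The forecaster concluded that this member should have the highest barrier.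

For the numbers that come next, unless the sentence names something else, read every energy as electronic energy at ωB97M-V/def2-TZVP on geometries from B3LYP-D3(BJ)/def2-SVP in the gas phase and every barrier as measured from the separated molecules. On the barriers themselves, the blind forecast that the barriers would rise in the order the 4-(methoxycarbonyl)phenyl member, the 4-pyridyl member, the 3,5-difluorophenyl member and the (methoxycarbonyl)methyl member does not hold: in rising order of the barrier in electronic energy above the separated molecules at ωB97M-V/def2-TZVP//B3LYP-D3(BJ)/def2-SVP in the gas phase: the (methoxycarbonyl)methyl member, 15.7 kcal/mol; the 4-(methoxycarbonyl)phenyl member, 17.3 kcal/mol, and the 4-pyridyl member, 17.3 kcal/mol, and the 3,5-difluorophenyl member, 17.7 kcal/mol, about the same. These four values span a range of 2.0 kcal/mol between the lowest and the highest value of the barrier in electronic energy above the separated molecules at ωB97M-V/def2-TZVP//B3LYP-D3(BJ)/def2-SVP in the gas phase in the series.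

A second set of barriers comes with the geometries themselves: an 11.4 kcal/mol barrier in electronic energy above the separated molecules at B3LYP-D3(BJ)/def2-SVP in the gas phase for the 4-(methoxycarbonyl)phenyl member and an 8.7 kcal/mol barrier in electronic energy above the separated molecules at B3LYP-D3(BJ)/def2-SVP in the gas phase for the (methoxycarbonyl)methyl member. Beside these stand an 11.8 kcal/mol barrier in electronic energy above the separated molecules at B3LYP-D3(BJ)/def2-SVP in the gas phase for the 3,5-difluorophenyl member and an 11.5 kcal/mol barrier in electronic energy above the separated molecules at B3LYP-D3(BJ)/def2-SVP in the gas phase for the 4-pyridyl member. That second set spans a range of 3.1 kcal/mol between the lowest and the highest value of the barrier in electronic energy above the separated molecules at B3LYP-D3(BJ)/def2-SVP in the gas phase in the series.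

Which other quantity changes from member to member? The energy of the whole step comes next. In rising order of the reaction energy in electronic energy between the separate, relaxed molecules of the two sides at ωB97M-V/def2-TZVP//B3LYP-D3(BJ)/def2-SVP in the gas phase: the (methoxycarbonyl)methyl member, -78.2 kcal/mol; the 4-(methoxycarbonyl)phenyl member, -73.2 kcal/mol, and the 4-pyridyl member, -72.9 kcal/mol, and the 3,5-difluorophenyl member, -72.8 kcal/mol, about the same.

The new bonds at the saddle point offer a further quantity, beginning with their lengths. The optimised structures show 2.25 Å for N9-C6 and 2.11 Å for N1-C7 at the transition state of the 4-(methoxycarbonyl)phenyl member, then 2.25 Å for N9-C6 and 2.12 Å for N1-C7 at the transition state of the (methoxycarbonyl)methyl member. N9-C6 at the transition state of the 3,5-difluorophenyl member, 2.25 Å, is longer than N1-C7, 2.11 Å, and N1-C7 at the transition state of the 4-pyridyl member, 2.11 Å, is shorter than N9-C6, 2.24 Å.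

A second measure of the new bonds is their bond order, and by bond order is meant the Wiberg bond order in the IAO basis, at B3LYP-D3(BJ)/def2-SVP. In the ester-bearing aryl case, N9-C6 has made 19% of its change in bond order at the transition state of the 4-(methoxycarbonyl)phenyl member, and N1-C7 has made 25% of its change in bond order. Across the methylene-linked case, N9-C6 has made 20% of its change in bond order at the transition state of the (methoxycarbonyl)methyl member, and N1-C7 has made 24% of its change in bond order. Placed on the reaction path, the transition state is early in all four members.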